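`C/[N+:3]([CH2-:5])=[CH:8]/c1ccc(F)cc1.FC(F)(F)[C:1]#[CH:7]`

"If I swap the group on the alkyne, what happens to this ring closure?"

Which quantity changes from member to member along with the barrier when the group on C1 is swapped? To answer that, we start with the drawing and leave the energies aside for a moment. Take the trifluoromethyl member as the model for all four: `C/[N+:3]([CH2-:5])=[CH:8]/c1ccc(F)cc1.FC(F)(F)[C:1]#[CH:7]>>C[N:3]1[CH2:5][CH:7]=[C:1](C(F)(F)F)[C@H:8]1c1ccc(F)cc1`.

The molecule on the left, `[CH2-:5]/[N+:3](C)=[CH:8]\c1ccc(F)cc1`, is the same in every member, so learn it once. N3 carries a positive formal charge and a methyl group. C5 is a methylene end with a negative formal charge, and it is bonded to N3. C8 is joined to N3 by a double bond, and it bears one hydrogen and a benzene ring with a fluorine opposite the point of attachment. Read along the chain and you meet C5, N3 and C8, a nitrogen with a carbon on either side. The other molecule is an alkyne. One of its carbons, C7, carries a hydrogen in all four members, and the other, C1, carries the group that varies.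

Now for what the arrows have to do. Two bonds form in every member: C8-C1 and C5-C7. C8-N3 drops to a single bond. C1-C7 is drawn triple in the alkyne and double in the product. C5-N3 is drawn single on both sides. No bond is drawn as broken. The reacting atoms form a ring of five atoms at the transition state, and this holds for all four members.

Walk round the drawn product to check this. Start at N3 and go to C5, then C7, then C1, then C8, and back to N3. That ring has five atoms, and the double bond lies between C7 and C1. N3 keeps its methyl group and C8 keeps its benzene ring.

What differs, then? Only the group on C1, and here are the four alkynes. The trifluoromethyl member starts from `[CH:7]#[C:1]C(F)(F)F`, with a carbon bearing three fluorines on C1. The chloro member starts from `[CH:7]#[C:1]Cl`, and the bromo member from `[CH:7]#[C:1]Br`, each with a single halogen atom on C1. The methylthio member starts from `[CH:7]#[C:1]SC`, with a sulfur on C1 that carries a methyl group. We can sort them by the atom bonded to C1: carbon in one member, a halogen in two, sulfur in one.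

Notice where the change sits. The group stands directly on a reacting atom, the carbon that C8 bonds to. In the product it lies on the ring's double bond, on the carbon next to C8. C7, the other alkyne carbon, looks the same in every member.

So how high is each barrier, and which members stand side by side? For that we need energies, and one convention covers them: unless the sentence names something else, read every energy as electronic energy at ωB97M-V/def2-TZVP on geometries from B3LYP-D3(BJ)/def2-SVP in the gas phase and every barrier as measured from the separated molecules. The four barriers come out in rising order of the barrier in electronic energy above the separated molecules at ωB97M-V/def2-TZVP//B3LYP-D3(BJ)/def2-SVP in the gas phase: the trifluoromethyl member, -3.8 kcal/mol; the methylthio member, -1.5 kcal/mol; the bromo member, 0.4 kcal/mol, and the chloro member, 1.0 kcal/mol, about the same. The series spans a range of 4.8 kcal/mol between the lowest and the highest value of the barrier in electronic energy above the separated molecules at ωB97M-V/def2-TZVP//B3LYP-D3(BJ)/def2-SVP in the gas phase in the series.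

Now take one other quantity at a time, and set each beside those barriers. What about the energy of the whole change, from the two separate molecules to the ring? The four members line up in rising order of the reaction energy in electronic energy between the separate, relaxed molecules of the two sides at ωB97M-V/def2-TZVP//B3LYP-D3(BJ)/def2-SVP in the gas phase: the trifluoromethyl member, -94.2 kcal/mol, and the chloro member, -94.0 kcal/mol, and the bromo member, -93.6 kcal/mol, about the same; the methylthio member, -88.8 kcal/mol.

The next quantity concerns the bonds themselves, and it needs a word on what is counted: the bond orders are of Wiberg's kind, in the IAO basis, at B3LYP-D3(BJ)/def2-SVP. Where on the path does the saddle point stand? The transition state is early in all four members. How evenly do the two new bonds change in each member? The four stand in rising order of the synchronicity at the transition state: the methylthio member, 0.75; the trifluoromethyl member, 0.84; the bromo member, 0.93, and the chloro member, 0.93, about the same.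

With those values in view, go through the members one at a time and look at the pair of new bonds, C8-C1 and C5-C7. Start with the trifluoromethyl member, with its carbon on C1. C8-C1 stands at 11% of its change in bond order at the transition state of the trifluoromethyl member, and C5-C7 stands at 16% of its change in bond order. C5-C7 and C8-C1 are about equally far along at the transition state of the trifluoromethyl member.

Turn now to the chloro member, with a halogen in that same place. On average the two forming bonds stand at 17% of their change in bond order at the transition state of the chloro member, and at the transition state of the chloro member, C5-C7 and C8-C1 are about equally far along. The bromo member has the other halogen on C1. On average the two forming bonds stand at 16% of their change in bond order at the transition state of the bromo member, and C5-C7 and C8-C1 are about equally far along at the transition state of the bromo member.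

The methylthio member remains, with sulfur on C1. C8-C1 stands at 13% of its change in bond order at the transition state of the methylthio member, and C5-C7 stands at 22% of its change in bond order. On average the two forming bonds stand at 17% of their change in bond order.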